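`CS[C:3](=[S:6])[O:2][c:5]1ccccc1C1OCCO1`

Let us start with what is drawn on the board. C3 carries a methyl group through a sulfur atom, a double bond to S6 and a single bond to O2. O2 leads on to C5 of a benzene ring, and the ring carbon next to C5 bears a five-membered ring with two oxygens in it. On the other side of the arrow, the aryl group stands on S6: `CS[C:3](=[S:6])[O:2][c:5]1ccccc1C1OCCO1>>CS[C:3]([S:6][c:5]1ccccc1C1OCCO1)=[O:2]`.

The step drawn here, read from left to right, is a 1,3 shift of an aryl group from oxygen to sulfur in O-aryl thiono compounds.

Let us read the changes off the two sides. C5-S6 forms and C5-O2 breaks, while O2-C3 rises to a double bond and C3-S6 drops to a single bond. The methyl group on sulfur and the five-membered ring are drawn alike on both sides.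

Our saddle point and the minima on both sides were optimised at B3LYP-D3(BJ)/def2-SVP, and every other level here is a single point on those geometries. That leaves us with three questions on the board. How high is the barrier at the geometry's own level? What does each other level give for it? And what happens to the reaction energy from level to level?

For our bookkeeping, unless something else is named, an energy here is an electronic energy at B3LYP-D3(BJ)/def2-SVP in the gas phase and a barrier is counted from the reactant at its lowest located minimum. We begin at the geometry's own level, where the calculation arrives at a barrier of 40.7 kcal/mol at B3LYP-D3(BJ)/def2-SVP in the gas phase, in electronic energy, above the reactant at its lowest located minimum. For the step as a whole, we write down a reaction energy of -11.7 kcal/mol at B3LYP-D3(BJ)/def2-SVP in the gas phase, in electronic energy, between the reactant and the product, each at its lowest located minimum.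

Now we turn to the single points, and the first brings a barrier of 44.1 kcal/mol at M06-2X/6-311+G(d,p)//B3LYP-D3(BJ)/def2-SVP in the gas phase, in electronic energy, above the reactant at its lowest located minimum. Beside it on the board goes a reaction energy of -12.4 kcal/mol at M06-2X/6-311+G(d,p)//B3LYP-D3(BJ)/def2-SVP in the gas phase, in electronic energy, between the reactant and the product, each at its lowest located minimum. We note the shift as well: set against B3LYP-D3(BJ)/def2-SVP, M06-2X/6-311+G(d,p)//B3LYP-D3(BJ)/def2-SVP raises the barrier, counted from the reactant at its lowest located minimum, by 3.4 kcal/mol; both barriers are in electronic energy in the gas phase.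

The second single point has a barrier of 44.4 kcal/mol at M06-2X/def2-TZVP//B3LYP-D3(BJ)/def2-SVP in the gas phase, in electronic energy, above the reactant at its lowest located minimum. Its entry for the whole step is a reaction energy of -12.4 kcal/mol at M06-2X/def2-TZVP//B3LYP-D3(BJ)/def2-SVP in the gas phase, in electronic energy, between the reactant and the product, each at its lowest located minimum. Again we note the shift: set against B3LYP-D3(BJ)/def2-SVP, M06-2X/def2-TZVP//B3LYP-D3(BJ)/def2-SVP raises the barrier, counted from the reactant at its lowest located minimum, by 3.7 kcal/mol; both barriers are in electronic energy in the gas phase.

That leaves the third single point, which comes with a barrier of 42.6 kcal/mol at ωB97X-D/def2-TZVP//B3LYP-D3(BJ)/def2-SVP in the gas phase, in electronic energy, above the reactant at its lowest located minimum. Its last companion on the board is a reaction energy of -14.1 kcal/mol at ωB97X-D/def2-TZVP//B3LYP-D3(BJ)/def2-SVP in the gas phase, in electronic energy, between the reactant and the product, each at its lowest located minimum. We close the column with its shift: set against B3LYP-D3(BJ)/def2-SVP, ωB97X-D/def2-TZVP//B3LYP-D3(BJ)/def2-SVP raises the barrier, counted from the reactant at its lowest located minimum, by 1.9 kcal/mol; both barriers are in electronic energy in the gas phase.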